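Which bonds have to be made and broken in `[CH:7]#[N+:4][S-:3].C1C[C:8](=[O:1])C1>>C1C[C:8]2(C1)[S:3][N:4]=[CH:7][O:1]2`?

As drawn, from left to right, this step is a 1,3-dipolar cycloaddition of a nitrile sulfide to a carbonyl group.

Two new bonds are needed, C7-O1 and S3-C8. No bond is lost outright, but two bonds change their drawn order. O1-C8 drops to a single bond, and C7-N4, a triple bond on the left, stands as a double bond on the right.

What does the nitrile sulfide bring to these bonds? `[CH:7]#[N+:4][S-:3]` is a chain of three heavy atoms: C7, N4 and S3. C7 carries one hydrogen beside its triple bond to N4. N4 bears a formal positive charge and S3 a formal negative charge, and S3 has N4 as its one neighbour. The two ends of the chain, C7 and S3, are the atoms that take up new bonds.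

What does the other molecule bring? `[O:1]=[C:8]1CCC1` is cyclobutanone. Its carbonyl carbon C8 is a member of a four-membered ring, with a methylene group on either side and a third methylene group closing the ring. O1 is bonded to C8 alone, and the ring carries no substituent.

Which atom pairs with which? The labels settle it: C7 joins the carbonyl oxygen O1, and the sulfur S3 joins the carbonyl carbon C8.

What is new in the product `[CH:7]1=[N:4][S:3][C:8]2(CCC2)[O:1]1`? A five-membered ring of C8, S3, N4, C7 and O1 has closed, and no formal charge is left. C8 now bears S3 and O1 and stays in the four-membered ring, the one atom shared by the two rings. C7 keeps its hydrogen and now bears O1.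

On geometries from B3LYP-D3(BJ)/def2-SVP throughout: electronic energies in the gas phase, with barriers from the separated molecules. 6.5 kcal/mol at B3LYP-D3(BJ)/def2-SVP, 9.0 kcal/mol at ωB97M-V/def2-TZVP: this step's barrier moves by +2.5 kcal/mol between the two. That move has a median of +2.8 kcal/mol in its class (42 steps computed alike) and runs from +2.0 kcal/mol to +3.9 kcal/mol in eight of ten: this step lies inside that span. Add the class's median to a barrier at B3LYP-D3(BJ)/def2-SVP: in eight of ten or more of these steps the sum lay within 1.1 kcal/mol of the barrier at ωB97M-V/def2-TZVP; on a next step of the class allow for as much. On this step itself 6.5 kcal/mol with the median added gives 9.3 kcal/mol, 0.3 kcal/mol from the 9.0 kcal/mol at ωB97M-V/def2-TZVP: within that allowance; without the median added the miss is 2.5 kcal/mol; this step is itself among the 42 steps counted.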